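`CN(C)[C@@H]1C[C@H:8]2[N:4]=[N:7][C@:5]1(C)[N:6]=[N:1]2`

Two bonds have to break in this step, C5-N6 and N1-C8, and no bond is drawn between atoms that were apart. The reactant `CN(C)[C@@H]1C[C@H:8]2[N:4]=[N:7][C@:5]1(C)[N:6]=[N:1]2` is bicyclic. C5, which carries the methyl group, and C8 are the bridgeheads, and three bridges join them: N6-N1, N4-N7 and a two-carbon bridge that bears the dimethylamino group. With C5-N6 and N1-C8 broken, N1 and N6 leave as dinitrogen. N1-N6 rises to a triple bond, C5-N7 rises to a double bond, C8-N4 rises to a double bond, and N4-N7 drops to a single bond. What stays behind is `CC1=NN=CC[C@H]1N(C)C`, a six-membered ring.

The saddle point and the minima on both sides were optimised at B3LYP-D3(BJ)/def2-SVP. The other levels here are single points on those structures. How high is the saddle point at the geometry's own level? What do the two further levels give, one that leaves out the dispersion term and one on another basis set? The level is B3LYP-D3(BJ)/def2-SVP in the gas phase and the energies are given in electronic energy, unless something else is named; a barrier is counted from the reactant at its lowest located minimum.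

The loss of dinitrogen faces an 11.1 kcal/mol barrier in electronic energy above the reactant at its lowest located minimum at B3LYP-D3(BJ)/def2-SVP in the gas phase. The first single-point level is the one that leaves out the dispersion term. Its result for the step is a 10.8 kcal/mol barrier in electronic energy above the reactant at its lowest located minimum at B3LYP/def2-SVP//B3LYP-D3(BJ)/def2-SVP in the gas phase. The second keeps the dispersion term on another basis set, and there the calculation finds an 11.0 kcal/mol barrier in electronic energy above the reactant at its lowest located minimum at B3LYP-D3(BJ)/6-31G(d)//B3LYP-D3(BJ)/def2-SVP in the gas phase.

Now the two ends of the step, the bicyclic reactant on one side, the six-membered ring and dinitrogen on the other. Between them lies a reaction energy of -32.0 kcal/mol in electronic energy between the separate, relaxed molecules of the two sides at B3LYP-D3(BJ)/def2-SVP in the gas phase. The single point that leaves out the dispersion term yields a reaction energy of -37.2 kcal/mol in electronic energy between the separate, relaxed molecules of the two sides at B3LYP/def2-SVP//B3LYP-D3(BJ)/def2-SVP in the gas phase. The single point on the other basis set yields a reaction energy of -30.3 kcal/mol in electronic energy between the separate, relaxed molecules of the two sides at B3LYP-D3(BJ)/6-31G(d)//B3LYP-D3(BJ)/def2-SVP in the gas phase.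

How far apart do the barriers lie, level against level? At B3LYP-D3(BJ)/def2-SVP, in electronic energy, the D3(BJ) dispersion term moves the barrier, counted from the reactant at its lowest located minimum, by 0.3 kcal/mol, which counts as about the same. For the other basis set, set against B3LYP-D3(BJ)/def2-SVP, B3LYP-D3(BJ)/6-31G(d)//B3LYP-D3(BJ)/def2-SVP moves the barrier, counted from the reactant at its lowest located minimum, by 0.1 kcal/mol, which counts as about the same, both in electronic energy in the gas phase.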